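`C/[N:2]=[C:3](\C(F)(F)F)[O:9][c:6]1ccc([N+](=O)[O-])cc1>>C[N:2]([C:3](C(F)(F)F)=[O:9])[c:6]1ccc([N+](=O)[O-])cc1`

`C/[N:2]=[C:3](\C(F)(F)F)[O:9][c:6]1ccc(-c2ccoc2)cc1>>C[N:2]([C:3](C(F)(F)F)=[O:9])[c:6]1ccc(-c2ccoc2)cc1`

The two reactions shown share their class: either one, taken from left to right as drawn, is a Chapman rearrangement.

The single change between the two structures is one substituent on the benzene ring: the nitro member carries a nitro group where the 3-furyl member carries a 3-furyl group, a furan ring bonded through a carbon that is not adjacent to its oxygen. The left-hand side of each reaction is an imidate. There, C3 bears a trifluoromethyl group, is double-bonded to N2, which bears a methyl group, and is single-bonded to O9, and O9 links C3 to C6, a carbon of the benzene ring. The right-hand side of each reaction is a tertiary amide, in which N2 bears the methyl group, C3 and the ring, and O9 is the carbonyl oxygen on C3. Between the two sides, the same bonds change in the nitro member and the 3-furyl member. The new bond C6-N2 forms and C6-O9 breaks. C3-N2 drops to a single bond, and O9-C3 rises to a double bond. On the left-hand side and on the right-hand side alike, the changed group stands para to C6. Two ring carbons lie between its point of attachment and C6 in either direction round the ring, which places the group away from every atom whose bonds change.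

For both members the reaction energy is taken between the reactant and the product, each at its lowest located minimum, right-hand side less left-hand side; neither the kind of energy nor the level changes: each number is an electronic reaction energy at B3LYP-D3(BJ)/def2-SVP; structures are not part of the comparison: reactants and products are the gas-phase ones in both media; which member has the lower, that is the more negative, reaction energy is said only for differences above 1.0 kcal/mol.

In the gas phase, -19.8 kcal/mol is computed as the reaction energy of the nitro member, -21.8 kcal/mol as that of the 3-furyl member; the two differ by 2.0 kcal/mol, with the 3-furyl member the lower.

The nitro member has a reaction energy of -21.5 kcal/mol in a conductor-like polarizable continuum model of toluene, the 3-furyl member one of -23.5 kcal/mol: the 3-furyl member is lower in reaction energy by 2.0 kcal/mol.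

The difference, the 3-furyl member's reaction energy less the nitro member's, is what a formal exchange would cost or give: the 3-furyl member's reaction forwards together with the nitro member's backwards.

The shifts from the gas phase to the conductor-like model of toluene are -1.7 kcal/mol (the nitro member) and -1.7 kcal/mol (the 3-furyl member); the difference is -2.0 kcal/mol both times: unchanged to the tenth.

Within the class (178 counted pairs from 132 reactions), this change of medium shifts a reaction energy by 0.7 kcal/mol and the difference within a pair by 0.2 kcal/mol, median sizes; in eight pairs out of ten the difference changes by at most 0.5 kcal/mol; a lower member can be named in the gas phase in 67 pairs: in the conductor-like model of toluene the same member is lower in 53, the other in none, and the call is too close in 14; that count includes this pair.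

If the pair is a new one of this class, no correction is applied: the difference in the gas phase is taken over in the conductor-like model of toluene, and eight times out of ten that misses by 0.5 kcal/mol or less; of the 67 ranked pairs the ranking survives in 53; one reaction energy alone shifts by 0.7 kcal/mol in the median, at least double the 0.2 kcal/mol of a difference; whether the continuum model is right in itself, these counts do not say.

The rule holds exactly here: the difference is the same to the tenth at both settings; in the gas phase as in the conductor-like model of toluene, the lower reaction energy belongs to the 3-furyl member.

How often such an estimate holds was counted on some computed cases of the class; for further cases it may hold less often.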